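`NC(=O)[C@@H:6]1[CH:7]=[CH:2][CH2:5]1>>NC(=O)/[CH:6]=[CH:7]/[CH:2]=[CH2:5]` is the carbamoyl member, `c1ccc(C[C@H:6]2[CH:7]=[CH:2][CH2:5]2)cc1>>c1ccc(C/[CH:6]=[CH:7]/[CH:2]=[CH2:5])cc1` the benzyl member. Taken from left to right as drawn, the one reaction is an electrocyclic ring opening of a cyclobutene and so is the other. The single change between the two structures is the group on C6: the carbamoyl member carries a carbamoyl group there, the benzyl member a benzyl group. The left-hand side of each reaction is a four-membered carbon ring with one double bond in it. In ring order its atoms are C6, C7, C2 and C5: C7 and C2 share the double bond, C5 is a methylene carbon, and C6 bears one hydrogen and the group. The right-hand side is an open-chain diene with the atoms in the sequence C6, C7, C2, C5, and C5 is its terminal methylene carbon. C6-C5 is gone on the right-hand side. C6-C7 rises to a double bond, C2-C5 rises to a double bond, and C7-C2 drops to a single bond. The new double bond C6-C7 is drawn trans, with the group and C2 on opposite sides of it. The group stands on C6 on both sides of each reaction, directly on an atom whose bonds change. In the carbamoyl member the carbonyl carbon is the atom bonded to C6, and the oxygen and nitrogen are attached to that carbon. In the benzyl member a methylene carbon is bonded to C6, and the phenyl ring is attached to that methylene carbon. Both reaction energies are defined alike: the difference between the reactant and the product, each at its lowest located minimum, with the left-hand side subtracted; two reaction energies within 1.0 kcal/mol of each other are too close to call; otherwise the more negative one is named as the lower; neither the level nor the medium changes: each number is a reaction energy at B3LYP-D3(BJ)/def2-SVP in the gas phase; structures are not part of the comparison: reactants and products are those of B3LYP-D3(BJ)/def2-SVP, and so are the harmonic frequencies; free energy is meant at 298.15 K, with each molecule as an ideal gas at 1 atm. For the reaction energy in electronic energy the calculation returns -15.3 kcal/mol for the carbamoyl member and -12.9 kcal/mol for the benzyl member; the difference comes to 2.4 kcal/mol, and the lower value belongs to the carbamoyl member. The reaction energies in free energy are -16.8 kcal/mol (the carbamoyl member) and -14.6 kcal/mol (the benzyl member); the difference comes to 2.2 kcal/mol, and the lower value belongs to the carbamoyl member. The benzyl member's reaction energy less the carbamoyl member's equals the energy of an exchange on paper, in which the benzyl member's reaction runs forwards and the carbamoyl member's backwards. On going from electronic energy to free energy the reaction energy of the carbamoyl member shifts by -1.5 kcal/mol, the one of the benzyl member by -1.7 kcal/mol: the difference goes from +2.4 kcal/mol to +2.2 kcal/mol, a change of 0.2 kcal/mol. In this class, where 177 pairs of 120 reactions are counted, signs aside, the median is 1.2 kcal/mol for a reaction energy's shift and 0.4 kcal/mol for a difference's change, and 0.7 kcal/mol bounds the change in eight pairs out of ten; 114 pairs can be ranked in electronic energy, and in free energy the ranking is unchanged in 108, reversed in none and lost, as too close, in 6; this pair is part of that count. For a pair of the class that was not counted, the difference in electronic energy is kept as the estimate in free energy, with 0.7 kcal/mol either way covering eight cases out of ten; the lower member stays the lower in 108 of 114 pairs that can be ranked; the 0.4 kcal/mol of a difference compares with 1.2 kcal/mol for a reaction energy on its own: at least double; the 0.7 kcal/mol reflects how the differences scatter, not how accurate the harmonic treatment is. For this pair the rule is off by 0.2 kcal/mol, a miss within the 0.7 kcal/mol that covers eight pairs in ten; the carbamoyl member stays the lower member, in electronic energy and in free energy.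

How often such an estimate holds was counted on some computed cases of the class; for further cases it may hold less often.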